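Notes for later. Start with what is drawn: `COc1ccc([C:4]#[C:7][CH2:3][O:2][S:6]C)cc1>>COc1ccc([C:4](=[C:7]=[CH2:3])[S@:6](C)=[O:2])cc1`. C4 carries the para-methoxyphenyl ring and is joined to C7 by the triple bond. C7 is joined to the methylene carbon C3, C3 to O2, and O2 to S6, which carries a methyl group. On the product side S6 sits on C4 and O2 sits on S6, while C4, C7 and C3 make up the allene chain, with the ring still on C4.

As drawn, from left to right, this step is a [2,3]-sigmatropic rearrangement of a propargylic sulfenate to an allenyl sulfoxide.

Bond by bond: C4-S6 forms and C3-O2 breaks. C7-C3 rises to a double bond, C4-C7 drops to a double bond, and O2-S6 gains double-bond character. The reacting atoms C4, C7, C3, O2 and S6 form a ring of five atoms at the transition state. The methyl group on S6 and the methoxy group on the aromatic ring stand outside that ring.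

What should the ring on C4 do? The forecaster reasoned that the ring should stabilise partial positive character at C4 as sulfur approaches. It expected this to lower the barrier somewhat. The forecaster argued that a weak sulfur-oxygen single bond would be traded for a stronger sulfur-oxygen bond, a carbon-sulfur bond and an allene. It concluded that the allenyl sulfoxide should be clearly more stable than the sulfenate.

Now the height of the climb. The level is ωB97M-V/def2-TZVP//B3LYP-D3(BJ)/def2-SVP in the gas phase and the energies are given in electronic energy, unless something else is named; a barrier is counted from the minimum at the reactant end of the path. The calculation gives a barrier in electronic energy above the minimum at the reactant end of the path at ωB97M-V/def2-TZVP//B3LYP-D3(BJ)/def2-SVP in the gas phase that comes to 23.3 kcal/mol. On that height, the blind forecast of 22.0 kcal/mol for the barrier in electronic energy above the minimum at the reactant end of the path at ωB97M-V/def2-TZVP//B3LYP-D3(BJ)/def2-SVP in the gas phase lies 1.3 kcal/mol under the calculated value and counts as a hit.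

Next, the other methods on the same structures. With the saddle point and the minima on both sides kept as optimised at B3LYP-D3(BJ)/def2-SVP, the barrier in electronic energy above the minimum at the reactant end of the path in the gas phase comes to 22.2 kcal/mol at B3LYP-D3(BJ)/def2-SVP, 29.3 kcal/mol at M06-2X/6-31G(d), 25.5 kcal/mol at M06-2X/def2-TZVP, 17.7 kcal/mol at PBE0-D3(BJ)/def2-TZVP and 23.3 kcal/mol at ωB97M-V/def2-TZVP.

Three of these can be set one by one against the method that made the geometries. Set against B3LYP-D3(BJ)/def2-SVP, M06-2X/6-31G(d)//B3LYP-D3(BJ)/def2-SVP raises the barrier, counted from the minimum at the reactant end of the path, by 7.1 kcal/mol, both in electronic energy in the gas phase. Then, set against B3LYP-D3(BJ)/def2-SVP, M06-2X/def2-TZVP//B3LYP-D3(BJ)/def2-SVP raises the barrier, counted from the minimum at the reactant end of the path, by 3.3 kcal/mol, both in electronic energy in the gas phase. Finally, set against B3LYP-D3(BJ)/def2-SVP, PBE0-D3(BJ)/def2-TZVP//B3LYP-D3(BJ)/def2-SVP lowers the barrier, counted from the minimum at the reactant end of the path, by 4.5 kcal/mol, both in electronic energy in the gas phase.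

Last, where the step leads. The step closes with a -1.2 kcal/mol reaction energy in electronic energy between the minima at the two ends of the path at ωB97M-V/def2-TZVP//B3LYP-D3(BJ)/def2-SVP in the gas phase. The blind forecast of -18.0 kcal/mol for the reaction energy in electronic energy between the minima at the two ends of the path at ωB97M-V/def2-TZVP//B3LYP-D3(BJ)/def2-SVP in the gas phase lies 16.8 kcal/mol under the calculated value. The same two minima also have an 8.1 kcal/mol reaction energy in electronic energy between the minima at the two ends of the path at B3LYP-D3(BJ)/def2-SVP in the gas phase.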